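The bond that has to be broken in `CC(C)[C:8]1=[CH:9][C:6](=O)[C@H:2]1F>>CC(C)/[C:8]([CH:9]=[C:6]=O)=[CH:2]\F` is C6-C2, and no bond has to be made between atoms that are not already joined. The step drawn here, read from left to right, is an electrocyclic ring opening of a cyclobutenone to a vinylketene. The reactant is a four-membered carbocycle of C2, C6, C9 and C8, in which C6 is the carbonyl carbon and C8 and C9 share the ring double bond. C8 carries the isopropyl group, C9 carries a hydrogen, and C2, a stereocentre, carries fluorine and hydrogen. With C6-C2 broken, the chain opens: C6-C9 rises to a double bond, which makes C6 the ketene carbon, doubly bonded to both oxygen and C9. C9-C8 drops to a single bond, and C8-C2 rises to a double bond. As drawn, the fluorine on C2 stands cis to the isopropyl group on C8. The barriers told here are electronic energies, all at B3LYP-D3(BJ)/def2-SVP; every structure stays as optimised in the gas phase; a solvent model changes the energy alone; as its zero a barrier has the reactant at its lowest located minimum. The barrier of this step is 22.6 kcal/mol in the gas phase, 23.7 kcal/mol in a conductor-like polarizable continuum model of toluene: a change of +1.1 kcal/mol. With 919 steps of this class counted, the shifts centre on a median of +0.8 kcal/mol, with eight of ten inside +0.3 kcal/mol to +1.1 kcal/mol; this step, itself counted, lies at the upper edge of that span. Turning to a further step of this class, the barrier in the conductor-like model of toluene is estimated as the one in the gas phase plus 0.8 kcal/mol; the margin that goes with the estimate is 0.5 kcal/mol, the span's greatest distance from the median; the margin tells how well the one medium's barrier can stand in for the other's, nothing on the continuum model's accuracy; more than half of the median shift is margin here (0.5 kcal/mol of 0.8 kcal/mol): the direction carries to a further step, the size much less so. For the step at hand, 22.6 kcal/mol plus 0.8 kcal/mol gives 23.4 kcal/mol, and the calculation in the conductor-like model of toluene has 23.7 kcal/mol, and that leaves 0.3 kcal/mol, inside the margin; had nothing been added, 1.1 kcal/mol would lie between the two.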